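Look at the step as drawn: `Cl[C:6]#[N+:9][O-:7].COB(OC)[C:1]#[CH:2]>>COB(OC)[c:1]1[c:6](Cl)[n:9][o:7][cH:2]1`. You have two bonds to make here: C6-C1 forms, and O7-C2 forms. And what has to break? In the drawing, no bond is lost outright. C1 carries the boron group, C6 carries the chlorine, and C2 carries a hydrogen. The two new bonds close a ring of five atoms: C1, C6, N9, O7 and C2. As drawn, from left to right, this step is a 1,3-dipolar cycloaddition of a nitrile oxide to an alkyne.

The saddle point and the minima on both sides were optimised at B3LYP-D3(BJ)/def2-SVP. At the saddle point the reacting atoms form a ring of five atoms. Every other level you meet today is a single point on those geometries. So what are your questions? How high is the barrier at each level, and by how much does each level differ from the geometry's own? The setting, unless another is named: electronic energy, B3LYP-D3(BJ)/def2-SVP, the gas phase, with a barrier measured from the separated molecules.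

Start with the level that found the geometry, which gives a barrier of 3.4 kcal/mol at B3LYP-D3(BJ)/def2-SVP in the gas phase, in electronic energy, above the separated molecules. Now take the name of that level and strike out its dispersion suffix: there you have a barrier of 10.3 kcal/mol at B3LYP/def2-SVP//B3LYP-D3(BJ)/def2-SVP in the gas phase, in electronic energy, above the separated molecules. Restore the suffix, change the basis set, and the calculation arrives at a barrier of 6.0 kcal/mol at B3LYP-D3(BJ)/def2-TZVP//B3LYP-D3(BJ)/def2-SVP in the gas phase, in electronic energy, above the separated molecules. Then come two levels with other names: the one gives a barrier of 7.6 kcal/mol at M06-2X/6-31G(d)//B3LYP-D3(BJ)/def2-SVP in the gas phase, in electronic energy, above the separated molecules. The other gives a barrier of 8.5 kcal/mol at ωB97X-D/6-311+G(d,p)//B3LYP-D3(BJ)/def2-SVP in the gas phase, in electronic energy, above the separated molecules.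

What about the two ends of the step? Keep the same order of levels. The geometry's own level gives a -88.1 kcal/mol reaction energy at B3LYP-D3(BJ)/def2-SVP in the gas phase, in electronic energy, between the separate, relaxed molecules of the two sides. The next one gives a -81.7 kcal/mol reaction energy at B3LYP/def2-SVP//B3LYP-D3(BJ)/def2-SVP in the gas phase, in electronic energy, between the separate, relaxed molecules of the two sides. With the changed basis set you find a -82.2 kcal/mol reaction energy at B3LYP-D3(BJ)/def2-TZVP//B3LYP-D3(BJ)/def2-SVP in the gas phase, in electronic energy, between the separate, relaxed molecules of the two sides. The remaining two give a -96.6 kcal/mol reaction energy at M06-2X/6-31G(d)//B3LYP-D3(BJ)/def2-SVP in the gas phase, in electronic energy, between the separate, relaxed molecules of the two sides and a -90.2 kcal/mol reaction energy at ωB97X-D/6-311+G(d,p)//B3LYP-D3(BJ)/def2-SVP in the gas phase, in electronic energy, between the separate, relaxed molecules of the two sides.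

Now back to the barrier: what separates each level from the geometry's own? Go through them in the same order. Set against B3LYP-D3(BJ)/def2-SVP, B3LYP/def2-SVP//B3LYP-D3(BJ)/def2-SVP raises the barrier, counted from the separated molecules, by 6.9 kcal/mol; both barriers are in electronic energy in the gas phase. For the changed basis set, set against B3LYP-D3(BJ)/def2-SVP, B3LYP-D3(BJ)/def2-TZVP//B3LYP-D3(BJ)/def2-SVP raises the barrier, counted from the separated molecules, by 2.6 kcal/mol; both barriers are in electronic energy in the gas phase. Turning to the two other names, set against B3LYP-D3(BJ)/def2-SVP, M06-2X/6-31G(d)//B3LYP-D3(BJ)/def2-SVP raises the barrier, counted from the separated molecules, by 4.2 kcal/mol; both barriers are in electronic energy in the gas phase. And for the remaining level, set against B3LYP-D3(BJ)/def2-SVP, ωB97X-D/6-311+G(d,p)//B3LYP-D3(BJ)/def2-SVP raises the barrier, counted from the separated molecules, by 5.1 kcal/mol; both barriers are in electronic energy in the gas phase.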